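Which bonds have to be made and which broken to get from the left side to the right in `C/[CH:5]=[CH:1]/[CH:7]=[CH2:9].C[C:3]([N+](=O)[O-])=[CH2:4]>>C[C@H:5]1[CH:1]=[CH:7][CH2:9][CH2:4][C@@:3]1(C)[N+](=O)[O-]`? The step drawn here, read from left to right, is a Diels-Alder reaction. You make two new carbon-carbon bonds: C9-C4 forms, and C5-C3 forms. What do you break? Each of three double bonds loses its second bond, and its two atoms stay joined: C1-C5 drops to a single bond, C9-C7 drops to a single bond, and C4-C3 drops to a single bond. C7-C1, a single bond on the left, rises to a double bond. What stands on the left? One molecule, `[CH2:9]=[CH:7]/[CH:1]=[CH:5]/C`, is a chain of five carbons: the methylene end C9, then C7, C1 and C5, with a methyl group on C5 and the double bond C1-C5 drawn trans. The other, `[CH2:4]=[C:3](C)[N+](=O)[O-]`, has a methylene end C4 double-bonded to C3, and C3 carries a methyl group and a nitro group. And on the right? You have one molecule, `C[C@H:5]1[CH:1]=[CH:7][CH2:9][CH2:4][C@@:3]1(C)[N+](=O)[O-]`, a cyclohexene whose six-membered ring runs C5, C1, C7, C9, C4, C3. C5 bears a methyl group and one hydrogen, and C3 bears a methyl group and the nitro group. Both are drawn as stereocentres with a defined configuration. The two levels differ in how the energy is computed, not in the structures: the geometries are those of B3LYP-D3(BJ)/def2-SVP; the comparison is of electronic energies in the gas phase; each reaction energy is taken between the separate, relaxed molecules of the two sides. From B3LYP-D3(BJ)/def2-SVP to B3LYP-D3(BJ)/def2-TZVP this step's reaction energy goes from -45.4 kcal/mol to -37.3 kcal/mol; the shift is +8.1 kcal/mol. In this class, with 4,069 steps counted, the same change of level shifts the reaction energy by +7.6 kcal/mol in the median, by +5.0 kcal/mol to +8.9 kcal/mol in eight of ten; this step, one of those counted, lies inside that span. For a further step in this class, the estimate of the reaction energy at B3LYP-D3(BJ)/def2-TZVP is the value at B3LYP-D3(BJ)/def2-SVP plus 7.6 kcal/mol, allowing 2.6 kcal/mol, as far as that span reaches from the median; such a margin covers the move from one level to the other and says nothing of the error left at the second. Worked on this step, -45.4 kcal/mol plus 7.6 kcal/mol makes -37.8 kcal/mol, where B3LYP-D3(BJ)/def2-TZVP gives -37.3 kcal/mol, a gap of 0.5 kcal/mol, inside the margin. This step's reaction energy is better taken from ωB97M-V/def2-TZVP, which on the same geometries gives -47.6 kcal/mol.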